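`CCC(=O)/[C:1](C)=[S+:2]/[O-:5].C[C:3]#[C:9]Br`

How high is the climb when this sulfine meets this alkyne, and what do the new bonds look like on the way?

Start with the ring of five atoms in which the bonds change: C1, S2 and O5 come from the sulfine, C3 and C9 from the alkyne. The reaction as drawn is `CCC(=O)/[C:1](C)=[S+:2]/[O-:5].C[C:3]#[C:9]Br>>CCC(=O)[C@@:1]1(C)[S:2][O:5][C:3](C)=[C:9]1Br`. The step drawn here, read from left to right, is a 1,3-dipolar cycloaddition of a sulfine (a thiocarbonyl oxide) to an alkyne. This sulfine has two forms, and this step starts from the one with the larger group on carbon across from the oxygen; its barrier and reaction energy count from that form alone.

Now read the drawing atom by atom. C1 carries a methyl group and a carbonyl group with an ethyl chain, and it is doubly bonded to S2. S2 bears the formal positive charge, and O5, attached to S2, bears the formal negative charge. In the alkyne, C3 carries a methyl group and C9 carries the bromine.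

Two bonds form: C1-C9 and O5-C3. Walking round the product ring, the atoms run C1, S2, O5, C3, C9 and back to C1. C1-S2 drops to a single bond, which leaves C1 with four single bonds to four different neighbours, so C1 is a stereocentre in the product. C9-C3 is triple on the left of the arrow and double on the right. In the product, S2 and O5 carry no formal charge.

For the path itself, the level is B3LYP-D3(BJ)/def2-SVP in the gas phase, the energies are given in electronic energy and a barrier is counted from the complex of the two partners, unless something else is named. Bond orders are Wiberg bond orders in the IAO basis.

Take the pair C1-C9 and O5-C3 at a point on the climb: once 26% of the stretch of the path in which the bonds change lies behind, the electronic energy at B3LYP-D3(BJ)/def2-SVP in the gas phase has come to 22.1 kcal/mol above the complex of the two partners; C1-C9 measures 2.37 Å (bond order 0.21), O5-C3 measures 2.28 Å (0.19).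

Where does the transition state lie? The transition state lies at 35% of the stretch of the path in which the bonds change.

How high is it? The calculation gives a barrier that comes to 23.1 kcal/mol above the complex of the two partners, in electronic energy at B3LYP-D3(BJ)/def2-SVP in the gas phase. Beside it stands a barrier that comes to 29.6 kcal/mol above the complex of the two partners, in electronic energy at ωB97M-V/def2-TZVP//B3LYP-D3(BJ)/def2-SVP in the gas phase.

How far have the bond changes come at that saddle point? Judged by how far the bond changes have come at the transition state, 29% on average (under 40% early, over 60% late), the transition state is early; the per cent of the stretch says where it lies on the way, which is another measure. The path has a single stage. The shape of the transition state is s-trans: the non-reacting carbonyl group on C1 has its oxygen on the side of its bond to C1 away from the double bond C1-S2.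

On the other side of the transition state the eye stays on C1-C9 and O5-C3, and once 73% of the stretch of the path in which the bonds change lies behind, the electronic energy at B3LYP-D3(BJ)/def2-SVP in the gas phase has come to 4.4 kcal/mol below the complex of the two partners; C1-C9 measures 1.80 Å (bond order 0.82), O5-C3 measures 1.76 Å (0.76). From the point at 73% of that stretch the energy has 51.6 kcal/mol yet to fall to the minimum at the product end of the path. The step has a -56.0 kcal/mol reaction energy between the minima at the two ends of the path, in electronic energy at B3LYP-D3(BJ)/def2-SVP in the gas phase. A basis as small as def2-SVP describes oxidised sulfur poorly. This step's reaction energy is better taken from ωB97M-V/def2-TZVP, which on the same geometries gives -50.1 kcal/mol.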